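`C[Si](C)(C)C[N+:8]([CH-:4][C:6](C)=[CH2:7])=[CH2:3]>>C[Si](C)(C)C[N:8]1[CH:4]=[C:6](C)[CH2:7][CH2:3]1`

`COc1ccc([N+:8]([CH-:4][C:6](C)=[CH2:7])=[CH2:3])cc1>>COc1ccc([N:8]2[CH:4]=[C:6](C)[CH2:7][CH2:3]2)cc1`

Each of the two reactions drawn here, read from left to right, is a 1,5-electrocyclisation of a C-vinyl azomethine ylide.

Start with what stays the same. The (trimethylsilyl)methyl member and the 4-methoxyphenyl member both carry the same chain of five atoms. C3 is a methylene end, double-bonded to N8, and N8 holds the formal plus charge. C4, the next atom along, holds the formal minus charge and one hydrogen. C6 carries a methyl group and is double-bonded to C7, the methylene at the other end of the chain.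

The two ends of the chain join, and C3-C7 forms as the new bond. Nothing breaks outright. N8-C3 drops to a single bond, C6-C7 drops to a single bond, and C4-C6 rises to a double bond.

The one group changed is the one on N8. In the (trimethylsilyl)methyl member, a methylene links N8 to a silicon atom bearing three methyl groups. In the 4-methoxyphenyl member, a benzene ring is bonded straight to N8, with a methoxy group para to it. N8 gains no bond and loses none, and it stands next to C3, which gains the new bond.

Each product is a neutral dihydropyrrole with a five-membered ring. The ring holds one nitrogen, which keeps its group, and a double bond next to that nitrogen, with a methyl group on the double bond.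

Either member's barrier starts from the reactant at its lowest located minimum; at 1.0 kcal/mol or less a gap counts as too close to call; electronic energy and the gas phase apply to every barrier here; the geometries come from B3LYP-D3(BJ)/def2-SVP for both levels. For the (trimethylsilyl)methyl member the barrier at B3LYP-D3(BJ)/def2-SVP is 11.1 kcal/mol, for the 4-methoxyphenyl member it is 8.4 kcal/mol: the 4-methoxyphenyl member has the lower barrier, by 2.7 kcal/mol. At ωB97M-V/def2-TZVP the barrier is 10.6 kcal/mol for the (trimethylsilyl)methyl member and 8.4 kcal/mol for the 4-methoxyphenyl member: the 4-methoxyphenyl member has the lower barrier, by 2.2 kcal/mol. The (trimethylsilyl)methyl member's barrier moves by -0.5 kcal/mol from B3LYP-D3(BJ)/def2-SVP to ωB97M-V/def2-TZVP, the 4-methoxyphenyl member's by 0.0 kcal/mol; with its sign, as the 4-methoxyphenyl member's barrier less the (trimethylsilyl)methyl member's, the gap reads -2.7 kcal/mol and then -2.2 kcal/mol: a move of 0.5 kcal/mol. Across 123 counted pairs of 79 reactions in this class, a barrier's move has a median size of 0.8 kcal/mol, a gap's move one of 0.3 kcal/mol, and eight of ten gaps move by no more than 1.1 kcal/mol; where the gap is called at B3LYP-D3(BJ)/def2-SVP, in 61 pairs, the order holds at ωB97M-V/def2-TZVP in 50, turns in none and is too close to call in 11; the count takes in this pair too. For a further pair of this class, take the gap at B3LYP-D3(BJ)/def2-SVP as the estimate of the gap at ωB97M-V/def2-TZVP, usually to within 1.1 kcal/mol; the barriers themselves move at least twice as far: 0.8 kcal/mol in the median against 0.3 kcal/mol; these numbers leave aside how near either level comes to the truth. The gap of this pair moves by 0.5 kcal/mol, which lies within the 1.1 kcal/mol that covers eight cases of ten; the pair's order holds: the 4-methoxyphenyl member has the lower barrier at B3LYP-D3(BJ)/def2-SVP and at ωB97M-V/def2-TZVP.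

How often such an estimate holds was counted on some computed cases of the class; for further cases it may hold less often.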